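Question: In `C[C:7](=[O:4])/[C:1](C)=[N:5]\[CH2:2][OH:8]>>C[C:7]1([OH:8])[O:4][C:1]1(C)[N:5]=[CH2:2]`, is the oxygen atom of the ketone group most negative at the transition state, of the three places along the path?

Answer: As drawn, the reactant is an open chain in which a ketone carbon is joined to an imine carbon, and the imine nitrogen bears a hydroxymethyl group. The product is a three-membered ring of two carbon atoms and an oxygen atom, with a hydroxyl group on one ring carbon and a methylene imine on the other. C7-O8 forms, C1-O4 forms, and C2-O8 breaks.

The IAO charges on the labelled atoms, at B3LYP-D3(BJ)/def2-SVP, in e, each at the reactant end of the path, at the transition state and at the product end: C7 0.36, 0.40, 0.40; O4 -0.41, -0.63, -0.46; C1 0.12, 0.21, 0.26; N5 -0.29, -0.20, -0.26; C2 0.05, 0.01, -0.11; O8 -0.54, -0.51, -0.50.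

O4 is the ketone oxygen, doubly bonded to C7 in the reactant and a ring atom in the product, and of the three places it is at the transition state that O4 is most negative: by 0.22 e against the reactant end of the path, by 0.17 e against the product end.

Bond by bond, the Wiberg order (IAO basis, at B3LYP-D3(BJ)/def2-SVP) at the reactant end of the path, the transition state, the product end: C7-O8 0.03, 0.74, 1.03; C1-O4 0.06, 0.19, 0.89; C2-O8 0.97, 0.30, 0.01; C7-O4 1.85, 1.30, 0.87; C1-N5 1.89, 1.67, 1.03; C2-N5 1.03, 1.53, 1.94.

C7-O8 joins the hydroxyl oxygen to the ketone carbon, C1-O4 joins the ketone oxygen to the imine carbon, and the calculation finds that at the transition state C7-O8, which forms, has gone through 71% of its change in bond order, the most among the bonds that form or break, and C1-O4, which forms, through 15%, the least.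

A synchronicity of 1 would mean that the bonds that form or break (C7-O8, C1-O4 and C2-O8) have all gone through the same share of their change in bond order at the transition state; it is 0.65, and the bonds that only change their order are not counted in it.

The transition state has a single imaginary frequency of 382i cm-1; of the stretching of the three forming and breaking bonds in that mode C2-O8 makes up the largest share, 77%.

Reactant end of the path, transition state, product end: in that order, the sum of the Wiberg orders of the changing bonds that end at one atom: O4 (C1-O4 and C7-O4): 1.91, 1.49, 1.76, the transition state's the lowest of the three.

Of every 100 labelled atoms, in the steps computed for this set as this one was, that have two or more changing bonds and are more negative at the transition state than at either end of the path, the sum of these bonds' orders is lowest at the transition state, by 0.10 or more against both ends, in 95, neither lowest nor highest by that much in 5, and highest in 0; O4 is one of the 95 with the lowest sum at the transition state.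

For the passage of the hydroxyl group from the methylene carbon to the ketone carbon, with the reacting atoms in a ring of six atoms, the computed result is a 46.3 kcal/mol barrier in electronic energy above the minimum at the reactant end of the path at ωB97M-V/def2-TZVP//B3LYP-D3(BJ)/def2-SVP in the gas phase.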